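Notes to self on this radical step. What the forecaster could see: the structures, the bonds that change, the level, the medium and what was asked. What it could not see: any number from the calculation. The reaction as drawn, substrate and dimethylaminomethyl radical on the left:

`Cc1cccc(CC)c1N([C:5](=[CH2:7])c1ccccc1)C(CCl)=O.[N:4]([CH2:9])(C)C>>c1ccc(C)c(c1CC)N(C(=O)CCl)[C:5]([CH2:7][CH2:9][N:4](C)C)c1ccccc1`

The change drawn is an addition of a carbon radical at the methylene carbon of a vinyl arene.

Reading the drawing: in the substrate, C5 carries a phenyl ring and the amide nitrogen, and C7 is the terminal methylene carbon, double-bonded to C5. The amide nitrogen also bears a chloroacetyl group and an aryl ring with an ethyl and a methyl group at its two ortho positions. In the radical, C9 is attached to N4. The new bond is C7-C9, C7-C5 becomes single, and the product has its radical centre on C5.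

The forecaster reasoned that the nitrogen lone pair would feed the singly occupied orbital on C9, making this radical nucleophilic and fairly stabilised. It reasoned that this stabilisation should raise the barrier slightly compared with a plain alkyl radical. The chloroacetyl group was thought to draw density from the nitrogen, which should help the polar match. The forecaster expected some benzylic stabilisation to be lost at the transition state because the rings and the amide group could not all lie coplanar with the alkene. It thought that this effect at C5 would hardly touch the approach to C7. The forecaster judged that the climb would hold the electronic barrier, the loss of weak dispersion contact and a small further loss of soft modes. The forecaster concluded that the transition state would be early, with a long forming bond. It inferred one figure for the barrier and one for C7-C9 from these points.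

Now the calculation. The origin of geometries and energies is OrbMol v2, a neural network potential. For the numbers that come next, barriers count from the two partners' complex, as gas-phase free energy (low modes treated after Grimme, 298 K, 1 atm).

This step has a barrier of 7.8 kcal/mol. The blind forecast of 8.0 kcal/mol for the barrier turned out 0.2 kcal/mol too high. The energy of the whole step is a -18.4 kcal/mol reaction energy, from the first minimum to the last. Just one starting conformer and arrangement of the partners was followed.

On to the geometry. The alkene bond shows C7-C5 measuring 1.33 Å at the start of the path, C7-C5 measuring 1.36 Å in the transition structure and C7-C5 measuring 1.50 Å at the product end. The bond to the amine nitrogen shows N4-C9 measuring 1.38 Å in the path's first minimum, N4-C9 measuring 1.37 Å at the transition state and N4-C9 measuring 1.45 Å at the path's product end. The new bond comes to C7-C9 measuring 1.55 Å at the path's end. The remaining figure for this bond is C7-C9 measuring 2.37 Å in the transition state. The forecast of 2.33 Å for C7-C9 came out 0.04 Å too short. The potential mimics ωB97M-V/def2-TZVPD.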